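The ring of reacting atoms at the saddle point belongs to the step `[O:7]=[CH2:9].[H]/N=[CH:2]/[CH:6](C)[NH:4]O>>C/[CH:6]=[N:4]/O.[H]/N=[CH:2]/[CH2:9][OH:7]`, and it has six members: C9, O7, H4, N4, C6 and C2. A carbon-carbon bond forms, a hydrogen-oxygen bond forms, a carbon-carbon bond breaks, a hydrogen-nitrogen bond breaks, a carbon-nitrogen single bond becomes a double bond and a carbon-oxygen double bond becomes a single bond: this step and the other members of its class, steps that start from two molecules, taken from a public data set and computed anew, share this pattern of bonds. For the class it counts which bonds change and which of them share an atom, nothing else in the molecules; no member has more than 10 non-hydrogen atoms.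

One molecule is formaldehyde: its carbon, C9, bears two hydrogens and a double bond to O7. The other is an open chain. At one end, C2 bears one hydrogen and a double bond to a nitrogen that has a hydrogen of its own. C2 is joined to C6, which bears a methyl group, one hydrogen and N4. N4 bears a hydroxyl group and H4.

C9-C2 forms, linking the formaldehyde carbon to the chain. C2-C6 breaks, and the chain comes apart between those two carbons. H4 passes from nitrogen to oxygen: H4-N4 breaks and O7-H4 forms. C6-N4 rises to a double bond, and C9-O7 drops to a single bond.

Two new molecules result. One is the oxime of acetaldehyde, in which C6 bears the methyl group and one hydrogen, and N4 bears the hydroxyl group. In the other, C9 is a methylene joined to C2 and bearing a new hydroxyl group made of O7 and the former H4.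

B3LYP-D3(BJ)/def2-SVP for energies, geometries and harmonic frequencies alike, ideal gases at 298.15 K and 1 atm each; in this class two molecules meet at the saddle point, and barriers count from the separated molecules. A Gibbs free energy of activation adds to the electronic barrier the changes in zero-point energy, thermal enthalpy and, times minus the temperature, entropy. +11.5 kcal/mol: that is the correction of this step, whose barrier is 40.9 kcal/mol in electronic energy and 52.4 kcal/mol in free energy. Two molecules become one unit at the saddle point, so free motion turns into vibration: the entropy term alone comes to +13.0 kcal/mol. Four in five of 92 counted steps of the class show a correction from +9.6 kcal/mol to +12.6 kcal/mol, median +11.3 kcal/mol; this step's correction lies inside that range. On a further step of the class add 11.3 kcal/mol to the electronic barrier and keep a margin of 1.7 kcal/mol: that held in at least four of five counted steps. For this step the sum is 52.2 kcal/mol, the computed barrier 52.4 kcal/mol: a gap of 0.2 kcal/mol, inside the margin. With the geometries unchanged, a better level, ωB97M-V/def2-TZVP, gives this step an electronic barrier of 53.2 kcal/mol.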